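Start with the drawing: `CC[C:4]([CH:6]=[CH2:2])=[CH2:5].CCOC(=O)[C:7]#[CH:3]>>CCOC(=O)[C:7]1=[CH:3][CH2:5][C:4](CC)=[CH:6][CH2:2]1`. On the left, `[CH2:2]=[CH:6][C:4](=[CH2:5])CC` carries an ethyl group on C4, and C4 stands next to the methylene end C5. The second methylene end, C2, sits on C6, which carries a hydrogen. The alkyne `[CH:3]#[C:7]C(=O)OCC` has its ethyl ester group on C7, while C3, the other alkyne carbon, carries a hydrogen. So the ester stands directly on one reacting carbon, and the ethyl group stands next to another.

Reading across to `CCOC(=O)[C:7]1=[CH:3][CH2:5][C:4](CC)=[CH:6][CH2:2]1`, two bonds form: C2-C7 and C5-C3. C6-C4 rises to a double bond. C2-C6 drops to a single bond, C4-C5 drops to a single bond, and C7-C3 drops to a double bond. The ring in the product has six carbons, with the ester group on C7 and the ethyl group on C4.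

As drawn, from left to right, this step is a Diels-Alder reaction with an alkyne as the dienophile. Turning an acyl group about its bond to the alkyne carbon can give more than one saddle point, and only one of them is given here, so its barrier is not shown to be the lowest; in a check of twelve reactions of ester and ketone alkynes (b3lyp-d3bj with def2-svp, three starts each, one group turned) two or three were found, the next about as high as the lowest on ten.

The structures of the saddle point and of the minima on both sides were optimised at B3LYP-D3(BJ)/def2-SVP. At the saddle point the reacting atoms form a ring of six atoms. Every other level here is a single point on those structures. Two questions stay open. How high is the barrier at the level that produced the structures? And how far do the barrier and the reaction energy differ when other levels are applied to them?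

Unless something else is named, barriers are counted from the separated molecules and given in electronic energy, in the gas phase, at B3LYP-D3(BJ)/def2-SVP. The calculation puts this step at a barrier of 11.5 kcal/mol above the separated molecules, in electronic energy at B3LYP-D3(BJ)/def2-SVP in the gas phase. For the reaction as drawn, it gives a reaction energy of -74.5 kcal/mol between the separate, relaxed molecules of the two sides, in electronic energy at B3LYP-D3(BJ)/def2-SVP in the gas phase.

Now the others, one at a time. The opening one brings a barrier of 18.9 kcal/mol above the separated molecules, in electronic energy at B3LYP/6-31G(d)//B3LYP-D3(BJ)/def2-SVP in the gas phase. Beside it stands a reaction energy of -68.3 kcal/mol between the separate, relaxed molecules of the two sides, in electronic energy at B3LYP/6-31G(d)//B3LYP-D3(BJ)/def2-SVP in the gas phase. Set against B3LYP-D3(BJ)/def2-SVP, B3LYP/6-31G(d)//B3LYP-D3(BJ)/def2-SVP raises the barrier, counted from the separated molecules, by 7.4 kcal/mol; both barriers are in electronic energy in the gas phase.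

Three levels remain, and they share a functional. Taken one basis set after another, what do they give? The first basis set gives a barrier of 15.9 kcal/mol above the separated molecules, in electronic energy at ωB97X-D/def2-SVP//B3LYP-D3(BJ)/def2-SVP in the gas phase. Its companion is a reaction energy of -80.4 kcal/mol between the separate, relaxed molecules of the two sides, in electronic energy at ωB97X-D/def2-SVP//B3LYP-D3(BJ)/def2-SVP in the gas phase. Set against B3LYP-D3(BJ)/def2-SVP, ωB97X-D/def2-SVP//B3LYP-D3(BJ)/def2-SVP raises the barrier, counted from the separated molecules, by 4.4 kcal/mol; both barriers are in electronic energy in the gas phase.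

The second basis set brings a barrier of 17.6 kcal/mol above the separated molecules, in electronic energy at ωB97X-D/6-311+G(d,p)//B3LYP-D3(BJ)/def2-SVP in the gas phase. Alongside sits a reaction energy of -72.8 kcal/mol between the separate, relaxed molecules of the two sides, in electronic energy at ωB97X-D/6-311+G(d,p)//B3LYP-D3(BJ)/def2-SVP in the gas phase. Set against B3LYP-D3(BJ)/def2-SVP, ωB97X-D/6-311+G(d,p)//B3LYP-D3(BJ)/def2-SVP raises the barrier, counted from the separated molecules, by 6.1 kcal/mol; both barriers are in electronic energy in the gas phase.

With the third basis set the step stands at a barrier of 18.5 kcal/mol above the separated molecules, in electronic energy at ωB97X-D/def2-TZVP//B3LYP-D3(BJ)/def2-SVP in the gas phase. The reaction as drawn comes to a reaction energy of -71.8 kcal/mol between the separate, relaxed molecules of the two sides, in electronic energy at ωB97X-D/def2-TZVP//B3LYP-D3(BJ)/def2-SVP in the gas phase. Set against B3LYP-D3(BJ)/def2-SVP, ωB97X-D/def2-TZVP//B3LYP-D3(BJ)/def2-SVP raises the barrier, counted from the separated molecules, by 7.0 kcal/mol; both barriers are in electronic energy in the gas phase.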